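Bonds to make and break in this step, with labels on the reacting atoms: `COC(=O)[C:5](C#N)=[N+:6]=[N-:3].O=C[CH:4]=[CH2:1]>>COC(=O)[C@@:5]1(C#N)[N:6]=[N:3][CH2:1][C@@H:4]1C=O`. C5-C4 forms and N3-C1 forms, which makes two new bonds. No bond breaks outright as drawn. C5-N6 drops to a single bond. C4-C1 drops to a single bond as well. N6-N3 stands as a double bond on both sides of the arrow as drawn.

Now the partners, one at a time. The diazo compound `COC(=O)[C:5](C#N)=[N+:6]=[N-:3]` has C5 as its diazo carbon. C5 carries the ester group and the cyano group and is double-bonded to N6, and N6 is double-bonded to the terminal N3. The formal plus sits on N6 and the formal minus on N3. The other partner, `[CH2:1]=[CH:4]C=O`, is acrolein. C1 is its methylene end, C4 is the inner alkene carbon, and C4 carries the formyl group.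

Next, how the ends pair up. The chain C5, N6, N3 has two ends, and the double bond C4-C1 has two ends. C5 bonds to C4, the carbon with the formyl group, and N3 bonds to the methylene end C1. At the transition state the reacting atoms form a ring of five atoms.

The product `COC(=O)[C@@:5]1(C#N)[N:6]=[N:3][CH2:1][C@@H:4]1C=O` is a five-membered ring, running C5, N6, N3, C1, C4 and back to C5. Its formal charges are gone. C5 is now a ring carbon with four carbon or nitrogen neighbours, and the ester group, the cyano group and the formyl group sit on two neighbouring ring atoms, C5 and C4. Both of these atoms are stereocentres as drawn.

How high is the climb to that saddle point?

Energies are electronic, at B3LYP-D3(BJ)/def2-SVP; the barrier is counted from the complex of the two partners; each number in a solvent rests on single points at the gas-phase geometries and is set against the gas phase; 0.5 kcal/mol or less counts as about the same. The calculation gives this step a barrier of 24.7 kcal/mol in the gas phase. Acetonitrile lowers the barrier by 1.1 kcal/mol in the conductor-like model and lowers it by 2.5 kcal/mol in SMD. Toluene lowers the barrier by 0.6 kcal/mol in the conductor-like model and lowers it by 1.4 kcal/mol in SMD. Between the two solvents in the conductor-like model the barrier differs by 0.5 kcal/mol, which counts as about the same. The charges are IAO charges. The labelled atoms are C1 and C4 of the alkene part and C5, N6 and N3 of the diazo part: C5-C4 and N3-C1 form at them, C5-N6 and C4-C1 drop to single bonds, and N6-N3 is drawn double on both sides. At the transition state the labelled atoms bear 0.24 e less charge, signs aside, than at the reactant end of the path. Take 100 steps computed alike whose labelled atoms bear over 0.10 e less charge, signs aside, at the transition state: acetonitrile in the conductor-like model lowers the barrier in 31 of them, leaves it about the same in 36 and raises it in 33; this step is among the 31 with the lower barrier; in SMD acetonitrile lowers this step's barrier.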